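Start with what is drawn. The reactant `C[CH:3]1[C:7](=O)O[CH:1]=[C:5]1O` is a five-membered lactone. C3 carries a methyl group and sits between the carbonyl carbon C7 and the hydroxyl-bearing carbon C5. C5 is double-bonded to C1, and C1 is attached to the ring oxygen, which in turn is attached to C7. The product `C/[CH:3]=[C:5](\O)[CH:1]1O[C:7]1=O` is a three-membered lactone made of C1, the oxygen and C7, with a hydroxy-substituted propenyl chain hanging from C1.

Reading one structure against the other, the acyl carbon changes its partner. C3-C7 breaks and C7-C1 forms. C3-C5 rises to a double bond, and C5-C1 drops to a single bond. The reacting atoms C7, C3, C5 and C1 make up a ring of four atoms at the transition state.

What would one expect from the drawings alone? The forecaster pictured a bridged passage in which C7 would be partly bonded to C3 and to C1 at once. It reasoned that the enol carbon C1 must begin to bond to C7 before the old bond could let go, so that C7-C1 would change before C3-C7. The forecaster thought that both changes would nevertheless belong to a single passage, with no intermediate expected on the way. It reasoned that the small ring of the product should make the step costly in energy, and that the transition state should therefore come late and look like the product. The forecaster argued that the cost of the small ring and the lost conjugation of the lactone would add to the barrier.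

Now the path itself, from the reactant end. Two conventions come in front of the numbers: barriers are counted from the minimum at the reactant end of the path; unless something else is named they are given in electronic energy, in the gas phase, at B3LYP-D3(BJ)/def2-SVP. Also, by bond order is meant the Wiberg bond order in the IAO basis, by charge the IAO charge.

The place to look is the carbonyl carbon and its two possible partners, at the opening of the stretch. In the calculation, 1% into the stretch of the path in which the bonds change, the electronic energy at B3LYP-D3(BJ)/def2-SVP in the gas phase stands at 29.8 kcal/mol above the minimum at the reactant end of the path; C7-C1 is 2.16 Å long (bond order 0.02), C3-C7 is 1.71 Å long (0.86).

Where along this stretch is the top of the hill? The computed path shows that the transition state comes at 62% of the stretch of the path in which the bonds change. On that location, the blind forecast that the transition state would be late does not hold: judged by how far the bond changes have come, the transition state is central.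

How high is that top? The path's own level gives a barrier in electronic energy above the minimum at the reactant end of the path at B3LYP-D3(BJ)/def2-SVP in the gas phase that comes to 78.7 kcal/mol. A single-point energy on the same geometries yields a barrier in electronic energy above the minimum at the reactant end of the path at ωB97M-V/def2-TZVP//B3LYP-D3(BJ)/def2-SVP in the gas phase that comes to 79.9 kcal/mol. Regarding the height, the blind forecast of 50.0 kcal/mol for the barrier in electronic energy above the minimum at the reactant end of the path at B3LYP-D3(BJ)/def2-SVP in the gas phase came out 28.7 kcal/mol too low.

Next question: how do the two bonds at C7 pace themselves against each other? For the old bond, C3-C7 is half changed at 54% of the stretch of the path in which the bonds change. For the new one, C7-C1 is half changed at 63% of that stretch. As to the sequence, the blind forecast that C7-C1 would change before C3-C7 along the path has the numbers leaning against it: they put C3-C7 ahead, though not by enough on every measure for a firm call. The forecast that the path would run in one stage holds: along the path the bonds change in one stage.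

What remains is to look at the same two distances at the product end of the stretch, where the small ring of C1, oxygen and C7 is in place. There, 100% into the stretch of the path in which the bonds change, the electronic energy at B3LYP-D3(BJ)/def2-SVP in the gas phase stands at 53.8 kcal/mol above the minimum at the reactant end of the path; C7-C1 is 1.52 Å long (bond order 0.86), C3-C7 is 2.46 Å long (0.04).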